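Start with what sits on the reacting atoms. In `C1CC1[C:5]#[N+:9][O-:7]` the cyclopropyl group stands on C5, a triple bond joins C5 to N9, and N9 carries O7 as the terminal atom. In `C[C:2]#[C:1]Br` C2 bears the methyl group, C1 bears the bromine, and a triple bond joins C2 and C1. Each alkyne carbon has a different group on it.

Which ways can the two molecules join? C5 and O7 are the two ends that bond to the alkyne, and each alkyne carbon can take either end. With the bromo-bearing carbon at oxygen, the step is `C1CC1[C:5]#[N+:9][O-:7].C[C:2]#[C:1]Br>>C[c:2]1[c:5](C2CC2)[n:9][o:7][c:1]1Br`: C5-C2 forms, O7-C1 forms, and `C[c:2]1[c:5](C2CC2)[n:9][o:7][c:1]1Br` has the bromine on the ring carbon bound to O7. With the bromo-bearing carbon at carbon, the step is `C1CC1[C:5]#[N+:9][O-:7].C[C:2]#[C:1]Br>>C[c:2]1[o:7][n:9][c:5](C2CC2)[c:1]1Br`: C5-C1 forms, O7-C2 forms, and `C[c:2]1[o:7][n:9][c:5](C2CC2)[c:1]1Br` has the bromine on the ring carbon bound to C5, the atom that bears the cyclopropyl group. Each product holds a ring of five atoms.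

What would a forecaster working from the structures alone expect? The forecaster reasoned that the group landing next to C5 should be the smaller one and that methyl should take that place. The forecaster argued that bromine would polarise the triple bond, and that C2 would be the natural partner for C5. The forecaster reasoned that C1 would pair comfortably with O7. The forecaster expected that the bromo-bearing carbon at oxygen path would have the lower barrier, and it guessed the size of the gap as well.

Energies are given in electronic energy at ωB97M-V/def2-TZVP//B3LYP-D3(BJ)/def2-SVP in the gas phase and a barrier is counted from the separated molecules, unless something else is named. As for the two barriers, the blind forecast that the bromo-bearing carbon at oxygen path would have the lower barrier does not hold: the barrier in electronic energy above the separated molecules at ωB97M-V/def2-TZVP//B3LYP-D3(BJ)/def2-SVP in the gas phase on the bromo-bearing carbon at oxygen path, 17.2 kcal/mol, is higher than that on the bromo-bearing carbon at carbon path, 14.3 kcal/mol. The blind forecast of 2.5 kcal/mol for the gap by which the bromo-bearing carbon at oxygen path would lie below the other, both barriers taken in electronic energy above the separated molecules at ωB97M-V/def2-TZVP//B3LYP-D3(BJ)/def2-SVP in the gas phase, came out 5.4 kcal/mol too large.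

Which way does the fork lean, and by how much? The bromo-bearing carbon at carbon path is favoured over the bromo-bearing carbon at oxygen path, of the paths computed, and the barrier in electronic energy above the separated molecules at ωB97M-V/def2-TZVP//B3LYP-D3(BJ)/def2-SVP in the gas phase of the bromo-bearing carbon at oxygen path lies 2.9 kcal/mol above that of the bromo-bearing carbon at carbon path.

What do the two transition states look like? At each one the reacting atoms form a ring of five atoms. The bond orders are of Wiberg's kind, in the IAO basis and the charges are IAO charges, at B3LYP-D3(BJ)/def2-SVP. The transition state is early in both paths. At the transition state of the bromo-bearing carbon at carbon path, C5-C1 and O7-C2 are about equally far along, and at the transition state of the bromo-bearing carbon at oxygen path, C5-C2 and O7-C1 are about equally far along.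

Do the two paths differ in how the forming ring is built? The two paths are about the same in the mean share of their change in bond order that the two forming bonds have made, the charge on C5, the charge on O7 and the synchronicity, all at the transition state.

The alkyne carbons are the atoms that trade partners between the paths, and their charges are the next thing to read. Where C1 meets C5 and C2 meets O7, the transition state shows C1 with a charge of -0.24 e at the transition state of the bromo-bearing carbon at carbon path and C2 with a charge of 0.01 e. Where C2 meets C5 and C1 meets O7, it shows C2 with a charge of -0.08 e at the transition state of the bromo-bearing carbon at oxygen path and C1 with a charge of -0.17 e.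

What of the products themselves, once the ring has closed? The reaction energy in electronic energy between the separate, relaxed molecules of the two sides at ωB97M-V/def2-TZVP//B3LYP-D3(BJ)/def2-SVP in the gas phase on the bromo-bearing carbon at oxygen path, -85.8 kcal/mol, is higher than that on the bromo-bearing carbon at carbon path, -89.1 kcal/mol.

What do the two barriers come to at the level used for the geometries? The barrier in electronic energy above the separated molecules at B3LYP-D3(BJ)/def2-SVP in the gas phase on the bromo-bearing carbon at oxygen path, 13.5 kcal/mol, is higher than that on the bromo-bearing carbon at carbon path, 10.4 kcal/mol.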